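Groups first, off the drawing: `C[C:9]1=[CH:4]C[CH:7]=[CH:3]1.FC(F)[CH:5]=[O:6]>>C[C:9]1=[CH:3][C@@H:7]2C[C@H:4]1[C@@H:5](C(F)F)[O:6]2`. The ring has five atoms, and C9 carries the methyl group. C4 sits right next to that methyl-bearing carbon, C7 has only C3 and a methylene carbon as ring neighbours, and the same methylene links C4 and C7. On the other molecule, C5 carries a hydrogen and the difluoromethyl group and is double-bonded to O6.

Two bonds form, C4-C5 and C7-O6. C5-O6 drops to a single bond, C4-C9 and C3-C7 drop to single bonds, and C9-C3 rises to a double bond. At the transition state the reacting atoms form a ring of six atoms, exo with difluoromethyl as the reference group. The step drawn here, read from left to right, is a hetero-Diels-Alder reaction of a diene with a heterodienophile.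

The forecaster expected the difluoromethyl group to pull electron density from C5. It reasoned that the methyl-substituted diene would then attack more readily. It judged a carbon-oxygen double bond to be a weak partner all the same. For the whole step the forecaster reasoned that swapping two pi bonds for two new single bonds should be downhill. The forecaster thought that the bridged framework and the lost diene conjugation should trim that gain.

For the numbers from here on, unless the sentence names something else, read every energy as electronic energy at ωB97M-V/def2-TZVP on geometries from B3LYP-D3(BJ)/def2-SVP in the gas phase and every barrier as measured from the separated molecules. The calculation places the saddle point at a 13.0 kcal/mol barrier at ωB97M-V/def2-TZVP//B3LYP-D3(BJ)/def2-SVP in the gas phase, in electronic energy, above the separated molecules. The blind forecast of 16.0 kcal/mol for the barrier in electronic energy above the separated molecules at ωB97M-V/def2-TZVP//B3LYP-D3(BJ)/def2-SVP in the gas phase lies 3.0 kcal/mol over the calculated value.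

Now the kinds of energy, one at a time. Zero-point energy is the vibrational energy a molecule keeps even in its lowest vibrational state. Including it gives a 15.0 kcal/mol barrier at ωB97M-V/def2-TZVP//B3LYP-D3(BJ)/def2-SVP in the gas phase, in electronic energy with zero-point energy, above the separated molecules. Enthalpy comes next, with a 14.3 kcal/mol barrier at ωB97M-V/def2-TZVP//B3LYP-D3(BJ)/def2-SVP in the gas phase, in enthalpy, above the separated molecules. Free energy brings a 27.9 kcal/mol barrier at ωB97M-V/def2-TZVP//B3LYP-D3(BJ)/def2-SVP in the gas phase, in free energy (harmonic, 1 atm), above the separated molecules. The Grimme treatment of the low modes gives a 28.6 kcal/mol barrier at ωB97M-V/def2-TZVP//B3LYP-D3(BJ)/def2-SVP in the gas phase, in free energy (low modes after Grimme, 1 atm), above the separated molecules. A change of standard state gives a 26.0 kcal/mol barrier at ωB97M-V/def2-TZVP//B3LYP-D3(BJ)/def2-SVP in the gas phase, in free energy (harmonic, 1 M), above the separated molecules. Both changes applied give a 26.7 kcal/mol barrier at ωB97M-V/def2-TZVP//B3LYP-D3(BJ)/def2-SVP in the gas phase, in free energy (low modes after Grimme, 1 M), above the separated molecules.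

So far every count began at the separated molecules. Now the zero moves to the complex of the two partners. From there the saddle point stands at an 18.2 kcal/mol barrier at ωB97M-V/def2-TZVP//B3LYP-D3(BJ)/def2-SVP in the gas phase, in electronic energy, above the complex of the two partners. In free energy the same zero gives a 21.2 kcal/mol barrier at ωB97M-V/def2-TZVP//B3LYP-D3(BJ)/def2-SVP in the gas phase, in free energy (harmonic, 1 atm), above the complex of the two partners. Counted from the complex of the two partners the barrier in electronic energy at B3LYP-D3(BJ)/def2-SVP in the gas phase is 7.9 kcal/mol higher than counted from the separated molecules. Keep basis-set superposition in mind: with a double-zeta basis, partners that sit close use each other's basis functions, so the complex and the saddle point both come out a few kcal/mol too low relative to the separated molecules.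

Last, where the step leads. The path has a reaction energy of -14.2 kcal/mol at ωB97M-V/def2-TZVP//B3LYP-D3(BJ)/def2-SVP in the gas phase, in electronic energy, between the minima at the two ends of the path. The geometry method gives a reaction energy of -10.0 kcal/mol at B3LYP-D3(BJ)/def2-SVP in the gas phase, in electronic energy, between the minima at the two ends of the path. The two sides show a reaction energy of -19.6 kcal/mol at ωB97M-V/def2-TZVP//B3LYP-D3(BJ)/def2-SVP in the gas phase, in electronic energy, between the separate, relaxed molecules of the two sides. The blind forecast of -15.0 kcal/mol for the reaction energy in electronic energy between the separate, relaxed molecules of the two sides at ωB97M-V/def2-TZVP//B3LYP-D3(BJ)/def2-SVP in the gas phase lies 4.6 kcal/mol over the calculated value.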